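`C[C:8]1=[C:9](c2c(F)c(F)c(F)c(F)c2F)[C@@H:6]2CC[C@H:2]1[C:7]2=[O:5]`

The ketone carbon C7, double-bonded to O5, bridges the two ring-junction carbons C2 and C6. C2 is bonded to C8, which bears a methyl group. C6 is bonded to C9, which bears a pentafluorophenyl group. C8 and C9 are joined by a double bond, and two methylene groups form a second link between C2 and C6. The step as drawn is `C[C:8]1=[C:9](c2c(F)c(F)c(F)c(F)c2F)[C@@H:6]2CC[C@H:2]1[C:7]2=[O:5]>>C[C:8]1=[CH:2]CC[CH:6]=[C:9]1c1c(F)c(F)c(F)c(F)c1F.[C-:7]#[O+:5]`. As drawn, from left to right, this step is a cheletropic loss of carbon monoxide from a cyclic ketone to a diene. C6-C7 breaks and C2-C7 breaks, and C7 departs with O5 as carbon monoxide. C6-C9 rises to a double bond, C8-C2 rises to a double bond, and C9-C8 drops to a single bond. C7-O5 is drawn double on the left and triple on the right. What remains is a six-membered ring carrying the methyl and pentafluorophenyl groups on neighbouring carbons.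

How high is the saddle point of this step? How far does that number differ from level to level? What does the reaction energy come to at each level? The saddle point and the minima on both sides were optimised at B3LYP-D3(BJ)/def2-SVP, and every other level is a single point on those geometries. The level is B3LYP-D3(BJ)/def2-SVP in the gas phase and the energies are given in electronic energy, unless something else is named; a barrier is counted from the reactant at its lowest located minimum.

The shifts come first, level by level, for the four single points. Set against B3LYP-D3(BJ)/def2-SVP, B3LYP/6-31G(d)//B3LYP-D3(BJ)/def2-SVP moves the barrier, counted from the reactant at its lowest located minimum, by 0.1 kcal/mol, which counts as about the same, both in electronic energy in the gas phase. Next in line, set against B3LYP-D3(BJ)/def2-SVP, B3LYP/def2-SVP//B3LYP-D3(BJ)/def2-SVP raises the barrier, counted from the reactant at its lowest located minimum, by 1.1 kcal/mol, both in electronic energy in the gas phase. The remaining pair of levels carries a second functional name. Set against B3LYP-D3(BJ)/def2-SVP, M06-2X/6-311+G(d,p)//B3LYP-D3(BJ)/def2-SVP moves the barrier, counted from the reactant at its lowest located minimum, by 0.8 kcal/mol, which counts as about the same, both in electronic energy in the gas phase. Last of the four, set against B3LYP-D3(BJ)/def2-SVP, M06-2X/6-31G(d)//B3LYP-D3(BJ)/def2-SVP raises the barrier, counted from the reactant at its lowest located minimum, by 2.1 kcal/mol, both in electronic energy in the gas phase.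

Turning to the barriers themselves, in the same order of levels, the barrier in electronic energy above the reactant at its lowest located minimum in the gas phase, always with the saddle point and the minima on both sides as optimised at B3LYP-D3(BJ)/def2-SVP, comes to 37.3 kcal/mol at B3LYP-D3(BJ)/def2-SVP, 37.2 kcal/mol at B3LYP/6-31G(d), 38.4 kcal/mol at B3LYP/def2-SVP, 38.1 kcal/mol at M06-2X/6-311+G(d,p) and 39.4 kcal/mol at M06-2X/6-31G(d).

The right-hand side of the step consists of two separate molecules, the diene and carbon monoxide, and the remaining question concerns their energy against the ketone. The geometry's own level gives a reaction energy in electronic energy between the separate, relaxed molecules of the two sides at B3LYP-D3(BJ)/def2-SVP in the gas phase that comes to 14.1 kcal/mol. The opening pair of single points brings a reaction energy in electronic energy between the separate, relaxed molecules of the two sides at B3LYP/6-31G(d)//B3LYP-D3(BJ)/def2-SVP in the gas phase that comes to 10.2 kcal/mol, and then a reaction energy in electronic energy between the separate, relaxed molecules of the two sides at B3LYP/def2-SVP//B3LYP-D3(BJ)/def2-SVP in the gas phase that comes to 10.0 kcal/mol. The remaining pair brings a reaction energy in electronic energy between the separate, relaxed molecules of the two sides at M06-2X/6-311+G(d,p)//B3LYP-D3(BJ)/def2-SVP in the gas phase that comes to 9.1 kcal/mol, and then a reaction energy in electronic energy between the separate, relaxed molecules of the two sides at M06-2X/6-31G(d)//B3LYP-D3(BJ)/def2-SVP in the gas phase that comes to 13.1 kcal/mol.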